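Which bonds have to be made and broken in this step: `C[C@H]1[C@H](S(C)(=O)=O)[C@:1]2(C)[N:4]=[CH:5][C@H:8]1[N:9]=[N:2]2>>C[C@H]1[C@H](S(C)(=O)=O)[C:1](C)=[N:4][CH:5]=[CH:8]1.[N:9]#[N:2]`?

Let us go through it slowly. C1-N2 and N9-C8 are the two bonds that break.

The step drawn here, read from left to right, is a retro-Diels-Alder loss of dinitrogen from the bicyclic adduct of an azine and an alkene.

The left side is a single molecule, `C[C@@H]1[C@H:8]2[CH:5]=[N:4][C@:1](C)([N:2]=[N:9]2)[C@H]1S(C)(=O)=O`. C1 and C8 are its bridgeheads, and three bridges of two atoms each join them. The first bridge is N2 and N9, double-bonded to each other. The second is N4 and C5, also double-bonded to each other. The third is a pair of carbons joined by a single bond. The carbon of that pair bonded to C1 carries a methylsulfonyl group and a hydrogen, and the carbon bonded to C8 carries a methyl group and a hydrogen. C1 itself carries a methyl group, while C5 and C8 carry one hydrogen each.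

The right side holds two molecules. N2 and N9 leave as dinitrogen, `[N:9]#[N:2]`, and N2-N9 rises to a triple bond. The other molecule, `C[C:1]1=[N:4][CH:5]=[CH:8][C@@H](C)[C@@H]1S(C)(=O)=O`, is a six-membered ring holding one nitrogen. Every pair of atoms bonded on the right side was already bonded on the left. In the new ring, C1-N4 rises to a double bond, C5-N4 drops to a single bond, and C8-C5 rises to a double bond.

Both levels are run on one set of geometries, from B3LYP-D3(BJ)/def2-SVP; each reaction energy is taken between the separate, relaxed molecules of the two sides; electronic energies in the gas phase are used throughout.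

At M06-2X/def2-TZVP this step's reaction energy is -39.2 kcal/mol; at ωB97M-V/def2-TZVP it is -36.9 kcal/mol: a shift of +2.3 kcal/mol.

Among the 538 steps counted for this class, shifts run from +1.8 kcal/mol to +2.5 kcal/mol in eight cases of ten, with a median of +2.1 kcal/mol; among those counted, this step lies inside that span.

For a further step in this class, the reaction energy at ωB97M-V/def2-TZVP is estimated as the one at M06-2X/def2-TZVP plus 2.1 kcal/mol; 0.4 kcal/mol is the margin, as far as that span reaches from the median; that margin is on the change of level alone.

Applied to this step, the rule turns -39.2 kcal/mol into -37.1 kcal/mol (plus 2.1 kcal/mol); at ωB97M-V/def2-TZVP the calculation gives -36.9 kcal/mol, 0.2 kcal/mol away, inside the margin.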